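`c1(=O)[c:7]([CH3:6])[c:3](-[c:1]2[cH:8]cc(-n3cccc3)c[c:4]2[F:10])[nH:5]c2cc(F)cc(c12)F`

Look first at the bond C3-C1, the single link that carries all the motion in this molecule: `c1(=O)[c:7]([CH3:6])[c:3](-[c:1]2[cH:8]cc(-n3cccc3)c[c:4]2[F:10])[nH:5]c2cc(F)cc(c12)F`. The source of both geometries and energies is a neural network potential named OrbMol v2. On the C3 side of the bond you have a fused ring system: a nitrogen ring with a ketone at the position opposite N5, joined to a benzene ring that holds fluorines of its own. On the C1 side sits a benzene ring, and at its position opposite C1 a pyrrole ring is attached through its nitrogen. No bond forms or breaks: this is a rotation about the bond that joins two aromatic rings, by way of the flat form. Picture the fused system held still while the other ring spins about the bond.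

What flanks the bond? Around C3-C1, C7 bears a methyl group, N5 bears a hydrogen, C4 bears a fluorine and C8 bears a hydrogen. The drawing leaves several things open. Which neighbours have to pass each other on the way through? In the flat form C7 lines up with C8, and N5 with C4.

How far must the rings travel to get there? The twist of one ring against the other reads 0° at the saddle, against about 55° before the turn and about 55° after the turn. At the transition state the dihedral angle C7-C3-C1-C4 comes to -179°. And how tight are the two passages? At the saddle point, where C7 meets C8, H6···H8 is down to 1.95 Å. Where N5 passes C4, the nearest approach is H5···F10 at 1.76 Å.

Does the bond itself respond to all this? C3-C1 is 1.48 Å before the turn, 1.50 Å in the transition structure and 1.48 Å after the turn. What about the angle at C3, on the side of the ring nitrogen? Before the turn the angle N5-C3-C1 is 114°, at the transition state 114°, after the turn 115°. The potential was built to copy ωB97M-V in def2-TZVPD.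

Now turn to the energies. What does this passage cost you? Barriers count from the first minimum, as gas-phase electronic energy. The molecule has to make a climb of 7.9 kcal/mol to the saddle point. The path was followed from one initial conformer. And where does the turn leave it? The end lies at 0.1 kcal/mol against the start, which counts as level. Remember that you have walked a single route through the plane. The passage with C7 facing C4 was not computed.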